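The bonds that change in `Fc1ccccc1[C@@H:9]1[CH:3]=[CH:4][O:1]1>>Fc1ccccc1/[CH:9]=[CH:3]/[CH:4]=[O:1]` are O1-C9, O1-C4, C3-C9 and C4-C3. O1-C9 breaks. That is the one sigma bond lost, and nothing new is joined: every pair of atoms bonded in the product is already bonded in the reactant. C3-C9 rises to a double bond, O1-C4 rises to a double bond, and C4-C3 drops to a single bond.

Now the drawing itself. The reactant is a four-membered ring of three carbons and one oxygen, with one double bond in it. O1 is bonded to C4, a carbon of that double bond, and to C9, the saturated ring carbon. C9 carries a hydrogen and the aryl group, and with O1 and C3 that makes four different groups on it, so C9 is a stereocentre in the reactant. The product as drawn is an open chain in which the aryl ring, the double bond C3-C9 and the carbonyl O1-C4 are linked in a row, with C4-C3 as the single bond between the two double bonds. C4 ends up as the aldehyde carbon and O1 as its oxygen. The stereocentre at C9 is gone, and the drawn product has a trans double bond in its place.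

Each of C3, C4 and C9 keeps its one hydrogen, and no bond of the aryl ring is among those that change. Reactant and product are isomers: one molecule goes in, one comes out, and no reagent is drawn on either side. For a synthetic chemist this is a plain ring opening to an unsaturated aldehyde. How high is the saddle point between the ring and the open chain?

Each number in a solvent rests on single points at the gas-phase geometries, in electronic energy at B3LYP-D3(BJ)/def2-SVP, and is set against the gas phase; the barrier is counted from the minimum at the reactant end of the path; up to 0.5 kcal/mol counts as about the same. The calculation finds for this ring opening a barrier of 17.3 kcal/mol in the gas phase. In the conductor-like model acetonitrile lowers the barrier by 1.5 kcal/mol and toluene lowers it by 0.8 kcal/mol. In SMD acetonitrile lowers the barrier by 1.0 kcal/mol and toluene lowers it by 0.5 kcal/mol: the second counts as about the same as in the gas phase. The conductor-like model and SMD lie within 0.5 kcal/mol of each other in the barrier, for each solvent. The aryl group stays on C9 from start to finish, with its fluorine on the ring carbon next to the one bonded to C9. Charges are IAO charges. The labelled atoms are O1, C3, C4 and C9, the whole ring of the reactant as drawn: O1-C9 breaks, O1-C4 and C3-C9 rise to double bonds, and C4-C3 drops to a single bond. The labelled atoms bear 0.12 e more charge, whatever its sign, at the transition state than at the reactant end of the path. Take 100 steps computed alike whose labelled atoms bear over 0.10 e more charge, signs aside, at the transition state: acetonitrile in the conductor-like model lowers the barrier in 64 of them, leaves it about the same in 21 and raises it in 15; this step is among the 64 with the lower barrier; in SMD acetonitrile lowers this step's barrier.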